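The groups beside the metal come first, and I find them in this step: `S=c1s/c(=N\c2cc[c:3]([I:2])cc2)n2n1CCC2.[Cu:1]<-1(<-[n]2ccccc2-c2[n]1cccc2)[N:4]1CCCC1=O>>[Cu:1]<-1([N:4]2CCCC2=O)([I:2])(<-[n]2c(cccc2)-c2[n]1cccc2)[c:3]1ccc(/N=c2\sc(=S)n3CCCn23)cc1`. At the start Cu1 holds bipyridine and a deprotonated pyrrolidinone. I take the bipyridine first. Its pyridine rings are joined by a carbon-carbon bond, and each ring nitrogen holds Cu1. Arrows in the drawing mark ligands that give both electrons of the bond. Then I take the other ligand. N4 is the ring nitrogen of the pyrrolidinone, bonded directly to Cu1, and the ring carbon beside it carries the carbonyl oxygen. The structures and energies rest on a neural network potential named OrbMol v2. Now the partner. I find a benzene ring. C3 of that ring carries I2. The carbon across the ring carries an imine nitrogen. That nitrogen leads to a fused pair of rings. One ring holds a sulfur atom and a thione group, and a chain of methylene groups links the ring nitrogens in the other. At the start the two molecules form one complex. The aryl halide is not yet bound to Cu1 at the start, and its approach is part of the climb. I follow the labels to the end of the drawing. There N4 and both pyridine nitrogens still sit on Cu1, and the fused rings stay as they were. As drawn, Cu1-C3 and Cu1-I2 form while C3-I2 breaks. I put a name on all this. The step is the cleavage of an aryl-halogen bond at a neutral copper complex, an oxidative addition. The drawing leaves questions open, and I go through them in turn. Which spin state do I work with? All three points were computed with paired spins, as a singlet. How far apart do C3 and I2 drift along the way? C3-I2 runs from 2.09 Å in the reactant form to 2.43 Å in the transition state and to 3.04 Å in the product form. How does the metal take hold of both atoms? Cu1-C3 moves from 2.05 Å at the transition state to 1.90 Å in the product form. Cu1-I2 moves from 2.52 Å at the transition state to 2.49 Å in the product form. What angle do C3 and I2 make at Cu1? The angle C3-Cu1-I2 is 63° at the saddle point and 86° in the product form. And the angle from N4 through Cu1 to C3? The angle N4-Cu1-C3 is 93° in the transition state and 84° in the product form. What happens to the bond from the metal to the ring nitrogen? Cu1-N4 moves from 1.97 Å at the saddle to 1.90 Å in the product form. Now I turn to the energies. OrbMol v2 was fitted to ωB97M-V/def2-TZVPD; a small network taught at this level on like steps corrected its electronic energies. What does the climb cost me? Energies are gas-phase electronic energy, measured from the starting minimum, where nothing else is named. The path demands a climb of 27.7 kcal/mol in electronic energy to the saddle point, and I take 26.6 kcal/mol as the free energy of activation at 298 K and one atmosphere (low modes treated after Grimme). A single conformer and arrangement of the partners was followed, and a lower one is not ruled out. Counted from the start, the final form is 23.2 kcal/mol higher in electronic energy. The correction enters the electronic energy only, and the thermal terms are the potential's own. The free energy of the step at 298 K comes to 20.6 kcal/mol. I write down 4.5 kcal/mol in electronic energy for the reverse step. At the end of this step one nitrogen of the chelating ligand is held only loosely by copper.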